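On the board we have two molecules that join into one bicyclic product, and the whole change is `F[C:5](=[CH2:6])[CH:9]=[O:4].C1C[CH:7]=[CH:2]O1>>F[C:5]1=[CH:9][O:4][C@@H:7]2CCO[C@@H:2]2[CH2:6]1`. In the naming we use, partner A is `[CH2:6]=[C:5](F)[CH:9]=[O:4]`, which bears O4, C5, C6 and C9, and partner B is `[CH:7]1=[CH:2]OCC1`, which bears C2 and C7. As drawn, partner A is an enal with fluorine on the carbon between the methylene end and the aldehyde group, and partner B is a five-membered cyclic enol ether. Two bonds form, C6-C2 and O4-C7, and a new six-membered ring is fused onto the ring of partner B. In the calculation at the reactant end of the path the two partners lie side by side in one complex.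

In the order reactant end of the path, transition state, product end, the bonds that change have these Wiberg orders (IAO basis, at B3LYP-D3(BJ)/def2-SVP): C6-C2 0.00, 0.46, 0.99; O4-C7 0.00, 0.30, 0.93; C5-C9 1.01, 1.32, 1.76; C6-C5 1.83, 1.36, 1.02; C9-O4 1.86, 1.51, 1.05; C2-C7 1.83, 1.38, 0.97.

C6-C2 joins the methylene end of partner A to the ring carbon of partner B that sits next to the ring oxygen. The transition state has a single imaginary frequency of 559i cm-1; of the stretching of the two forming bonds in that mode C6-C2 makes up the largest share, 74%.

Atom by atom, the IAO charge, at B3LYP-D3(BJ)/def2-SVP, in e at the reactant end of the path, the transition state, the product end: C6 -0.30, -0.26, -0.27; C5 0.25, 0.22, 0.21; C9 0.24, 0.11, -0.01; O4 -0.39, -0.42, -0.34; C2 0.06, 0.06, 0.09; C7 -0.23, -0.07, 0.08.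

C9 is the aldehyde carbon of partner A, placed between the carbonyl oxygen O4 and the fluorine-bearing carbon C5, and the largest shift toward negative charge among the labelled atoms on the way to the transition state is C9's: 0.13 e. C7 is the alkene carbon of partner B away from the ring oxygen, with a ring methylene group beside it; it is the atom that O4 bonds to, and the largest shift toward positive charge among the labelled atoms on the way to the transition state is C7's: 0.16 e. We look at the enol ether ring with all its atoms, and the computed populations show that partner B as a whole bears a net charge of +0.20 e at the transition state: it has given up that much negative charge to the other partner.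

The Wiberg orders of an atom's own changing bonds, summed at the reactant end of the path, then at the transition state, then at the product end: C9 (C5-C9 and C9-O4): 2.87, 2.83, 2.81, with less than 0.10 between the three; C7 (O4-C7 and C2-C7): 1.83, 1.68, 1.90, with its lowest value at the transition state.

For the endo approach through the six-atom ring of reacting atoms, from the enal and the enol ether, the calculation arrives at a barrier in electronic energy above the separated molecules at ωB97M-V/def2-TZVP//B3LYP-D3(BJ)/def2-SVP in the gas phase that comes to 27.9 kcal/mol.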